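The question: what is the barrier of the step `COC(=O)[c:6]1nc[cH:4][n:8][n:3]1.COCC[C:7]#[CH:5]>>COCC[c:7]1[cH:4]cn[c:6](C(=O)OC)[cH:5]1.[N:8]#[N:3]` in two kinds of calculation, does this step go with its class, and what allowance does a next step of that class need? In the triazine `COC(=O)[c:6]1nc[cH:4][n:8][n:3]1`, a methyl ester group sits on C6, which stands in the ring between N3 and a nitrogen atom without a label. C4, opposite C6 in the ring, bears a hydrogen and is bonded to N8, and N8 is bonded to N3. The triazine ring has six members, three of them nitrogen atoms. In the alkyne `[CH:5]#[C:7]CCOC`, C5 is the terminal carbon and bears a hydrogen, while C7 bears a two-carbon chain that ends in a methoxy group.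

The step drawn here, read from left to right, is a Diels-Alder reaction of a triazine or pyridazine with an alkyne in which dinitrogen leaves in the same kinetic step. From the saddle point the path followed at this level leads down to the aromatic ring and dinitrogen and passes the bicyclic adduct's geometry without stopping at a minimum.

The two alkyne carbons bridge the opposite ring positions: C6-C5 forms and C4-C7 forms. C6-N3 breaks and N8-C4 breaks, and N3 and N8 depart as dinitrogen, `N#N`. The product `COCC[c:7]1[cH:4]cn[c:6](C(=O)OC)[cH:5]1` is a pyridine, a six-membered ring with one nitrogen atom. In that ring C5, with its hydrogen, stands between C6, which bears the ester group, and C7, which bears the chain and is now bonded to C4.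

On geometries from B3LYP-D3(BJ)/def2-SVP throughout: electronic energies in the gas phase, with barriers from the separated molecules. From B3LYP/def2-SVP to B3LYP-D3(BJ)/def2-SVP this step's barrier goes from 29.3 kcal/mol to 19.1 kcal/mol: by -10.2 kcal/mol. In its class 296 steps are computed alike, median move -10.0 kcal/mol; between -11.9 kcal/mol and -8.5 kcal/mol fall eight of ten moves: this step lies inside that span. The barrier at B3LYP-D3(BJ)/def2-SVP of a next step computed alike is estimated by its barrier at B3LYP/def2-SVP with the class's median added, give or take 1.9 kcal/mol: in the class itself that held for eight of ten or more of the steps. Left as they are, this step's two barriers are 10.2 kcal/mol apart; once the median is added the distance is 0.2 kcal/mol (the sum: 19.3 kcal/mol): within the allowance. The 296 steps counted include this step.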